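`C[C:2](O/[C:6](C)=[CH:9]/N)=[O:8]`

How far apart do the barriers of this step lie in two calculations on one set of geometries, does the step go with its class, and what allowance does that give for a next step of the class? In the structures, C2 is the carbonyl carbon of an acetate and bears a methyl group, the double-bonded O8 and the ester oxygen; C6, at the other side of that oxygen, bears a methyl group and a double bond to C9, and C9 bears one hydrogen and an amino group: `C[C:2](O/[C:6](C)=[CH:9]/N)=[O:8]>>C[C@:2]12O[C@@:6]1(C)[C@H:9](N)[O:8]2`. The steps of one class all share one pattern of changing bonds between the same elements; in this step a carbon-carbon bond forms, a carbon-oxygen bond forms, a carbon-carbon double bond becomes a single bond and a carbon-oxygen double bond becomes a single bond; the members are steps that start from one molecule, taken from a public data set and computed anew. In the steps of one class the same bonds change and the same ones share an atom; the members have at most 9 non-hydrogen atoms.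

The reactant is one open-chain molecule, an enol acetate with the amino group at the end of its carbon-carbon double bond. The ester oxygen links C2 to C6, and C2-C6 forms between these two atoms. C9-O8 forms between the carbonyl oxygen and the carbon that bears the amino group. C6-C9 drops to a single bond, and C2-O8 drops to a single bond. The product, `C[C@@:2]12[O:8][C@@H:9](N)[C@:6]1(C)O2`, is bicyclic: a three-membered ring of C2, C6 and the ester oxygen shares the new C2-C6 bond with a four-membered ring of C2, C6, C9 and O8. C2 now bears two ring oxygens, and C9 bears O8 beside its amino group.

On geometries from B3LYP-D3(BJ)/def2-SVP throughout: electronic energies in the gas phase, with barriers from the minimum at the reactant end of the path. At M06-2X/def2-TZVP this step's barrier is 58.2 kcal/mol, at ωB97M-V/def2-TZVP 56.1 kcal/mol: a move by -2.1 kcal/mol. Eight of ten of the 118 steps of its class computed alike show a move between -2.7 kcal/mol and -0.7 kcal/mol, with a median of -1.8 kcal/mol: this step lies inside that span. An estimate for a next step of the class computed alike: its barrier at M06-2X/def2-TZVP and the class's median on top, 1.1 kcal/mol either way, for the barrier at ωB97M-V/def2-TZVP; eight of ten or more of the counted steps bear that out. Taken as it is, this step's barrier at M06-2X/def2-TZVP misses the one at ωB97M-V/def2-TZVP by 2.1 kcal/mol; with the median added it reads 56.4 kcal/mol and misses by 0.3 kcal/mol: within the allowance. This step is itself among the 118 steps counted.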